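Start at the reactant end of the path, where every bond is still as drawn. The reactant is `[H]/N=[C:3](/[N:8]=[C:5](C)C)[O:6]C`. C3 carries an imino nitrogen with its hydrogen, the methoxy oxygen O6, and N8. N8 in turn is doubly bonded to C5, and C5 bears two methyl groups. The product is `C[O:6][C:5](C)(C)[N:8]=[C:3]=N`. What must be different between the two drawings? The methoxy group has moved: C3-O6 breaks and C5-O6 forms. In the drawings C5-N8 drops to a single bond, and C3-N8 rises to a double bond. The atoms involved are C3, N8, C5 and O6, and at the transition state these reacting atoms form a ring of four atoms.

A sceptic now wants several things settled, and none of them can be read off a drawing. How high does the energy stand while O6 is held between two carbons? Where on the path does the transition state lie? Do the bond changes come in one stage or in several? And where does the energy stand once the changes are complete?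

Nothing can be weighed until the conventions are fixed. For the energies, barriers are counted from the minimum at the reactant end of the path; unless something else is named they are given in electronic energy, in the gas phase, at B3LYP-D3(BJ)/def2-SVP. For the bonds, bond orders are Wiberg bond orders in the IAO basis and charges are IAO charges.

The place to look now is O6 and its two carbon neighbours, in the middle region of the path. How long is each contact there, and what does the molecule pay for it? In the calculation, at 49% of the stretch of the path in which the bonds change the electronic energy at B3LYP-D3(BJ)/def2-SVP in the gas phase is 46.1 kcal/mol above the minimum at the reactant end of the path, with C5-O6 at 2.02 Å (bond order 0.25), C3-O6 at 1.57 Å (0.73).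

Is that the top? The answer needs the position of the saddle point: the transition state lies at 59% of the stretch of the path in which the bonds change. A second way to judge its position is by the bonds themselves, and judged by how far the bond changes have come, the transition state is central.

How high is the top, then? The path's own answer is a barrier in electronic energy above the minimum at the reactant end of the path at B3LYP-D3(BJ)/def2-SVP in the gas phase that comes to 48.6 kcal/mol. One functional alone is thin ground for a careful reader, and a single-point energy on the same geometry supplies a barrier in electronic energy above the minimum at the reactant end of the path at ωB97M-V/def2-TZVP//B3LYP-D3(BJ)/def2-SVP in the gas phase that comes to 50.4 kcal/mol.

Next comes the matter of stages. As for the shape of the change, along the path the bonds change in one stage. For each of the two bonds to O6 a midpoint of its change can be located. The computed bond orders show that C5-O6 is half changed at 63% of the stretch of the path in which the bonds change, and that C3-O6 is half changed at 62% of that stretch.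

What remains is the product end. The things to inspect there are again the two distances from O6 and the energy of the molecule that carries the methoxy group on C5: at 100% of the stretch of the path in which the bonds change the electronic energy at B3LYP-D3(BJ)/def2-SVP in the gas phase is 20.1 kcal/mol above the minimum at the reactant end of the path, with C5-O6 at 1.47 Å (bond order 0.89), C3-O6 at 2.20 Å (0.05).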